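Which bonds have to be made and broken in `CN(C)C(=O)C[S:8][O:6][CH2:1][C:3]#[CH:4]>>CN(C)C(=O)C[S@@:8]([CH:4]=[C:3]=[CH2:1])=[O:6]`? C4-S8 has to form and C1-O6 has to break. The step drawn here, read from left to right, is a [2,3]-sigmatropic rearrangement of a propargylic sulfenate to an allenyl sulfoxide. What do you have on the left? You have a sulfur, S8, with two single bonds: one to O6 and one to a methylene carbon, which is bonded in turn to the carbonyl carbon of a dimethylamide group. O6 carries C1, a second methylene carbon, and C1 is bonded to C3, which is triple-bonded to C4, the alkyne end with its one hydrogen. Read along that chain and you meet the five reacting atoms: S8, O6, C1, C3, C4. And on the right? S8 carries three partners: O6, C4 and the methylene carbon of the amide side chain. C4 is one end of an allene, with one hydrogen on C4, none on the central C3 and two on C1, the other end. Which drawn bonds change their order? C4-C3, a triple bond on the left, is a double bond on the right. C3-C1 rises to a double bond, and O6-S8 rises to a double bond. You will also see that the right-hand structure is drawn with a defined configuration at S8. The geometries come from B3LYP-D3(BJ)/def2-SVP and stay the same at both levels; the comparison is of electronic energies in the gas phase; by reaction energy is meant the difference between the reactant and the product, each at its lowest located minimum. From B3LYP-D3(BJ)/def2-SVP to B3LYP-D3(BJ)/def2-TZVP this step's reaction energy goes from 2.9 kcal/mol to -9.1 kcal/mol: a shift of -12.0 kcal/mol; the reaction energy's sign turns between the two levels. In this class, with 89 steps counted, the median shift is -11.8 kcal/mol, with eight of ten between -12.8 kcal/mol and -11.3 kcal/mol; among those counted, this step lies inside that span. Given a further step of the class, the estimate of the reaction energy at B3LYP-D3(BJ)/def2-TZVP is the value at B3LYP-D3(BJ)/def2-SVP less 11.8 kcal/mol, give or take 1.0 kcal/mol, as far as that span reaches from the median; it is the shift's spread that the margin measures: how near either level comes to the true value is another matter. For this step the rule yields 2.9 kcal/mol less 11.8 kcal/mol, that is -8.9 kcal/mol, against -9.1 kcal/mol at B3LYP-D3(BJ)/def2-TZVP; the difference, 0.2 kcal/mol, is inside the margin.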